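`C=[C:4](O[C:2](C)=[CH2:7])[CH:6]=O`

Start with the bonds to be made, broken or changed, C4-C2, C6-C7, C4-C6 and C2-C7, and read them off this reaction: `C=[C:4](O[C:2](C)=[CH2:7])[CH:6]=O>>C=[C:4]1O[C:2]1(C)[CH2:7][CH:6]=O`. The bonds that change in this step: two carbon-carbon bonds form, a carbon-carbon bond breaks and a carbon-carbon double bond becomes a single bond; the members of its class, steps that start from one molecule, drawn from a public data set and recomputed here, share this pattern. The sorting looks at the changing bonds and at which of them share an atom, at nothing beyond in the molecule; the members hold up to 10 non-hydrogen atoms.

What is the reactant? It is one open-chain molecule in which a single oxygen links C4 and C2. C4 carries a methylene end by a double bond, and it also carries the aldehyde carbon C6. C2 carries a methyl group and a double bond to the methylene end C7. What happens to these atoms? C4-C6 breaks, and that takes the aldehyde group off C4. C6-C7 forms, and you now find the aldehyde group on C7. C2-C7 drops to a single bond. C4-C2 forms between the two carbons that flank the oxygen. At the saddle point, the reacting atoms C2, C4, C6 and C7 form a ring of four atoms. And what is new in the product? You get a ring of three atoms, made of C4, C2 and the oxygen. C2 now bears four single bonds, to the oxygen, C4, C7 and its methyl group. C7 is now a methylene link between C2 and C6.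

Both barriers count from the minimum at the reactant end of the path, at B3LYP-D3(BJ)/def2-SVP in the gas phase, with geometries and harmonic frequencies of that level; in this class one molecule passes through the saddle point. The energy that vibrations keep at absolute zero, the zero-point energy, differs between starting point and saddle point: that difference is added to the electronic barrier. This step's barrier: 73.1 kcal/mol in electronic energy, 71.5 kcal/mol with zero-point energy; the correction is -1.6 kcal/mol. Counted over 257 of the class's steps, the correction has a median of -2.0 kcal/mol; the middle four fifths reach from -3.1 kcal/mol to -1.3 kcal/mol; the step told here lies inside that range. To estimate a further step of this class, take 2.0 kcal/mol off its electronic barrier and expect to be within 1.1 kcal/mol, as for at least four in five counted steps. 73.1 kcal/mol less 2.0 kcal/mol leaves 71.1 kcal/mol; computed: 71.5 kcal/mol; the gap, 0.4 kcal/mol, lies inside the margin.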